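Two reactions to keep side by side: `C[C:7](=[O:5])[C@H:1](C1CCCC1)[SiH3:9]>>C/[C:7]([O:5][SiH3:9])=[CH:1]\C1CCCC1` and `C[C:7](=[O:5])[C@@H:1](c1ccncc1)[SiH3:9]>>C/[C:7]([O:5][SiH3:9])=[CH:1]\c1ccncc1`.

The pair shown is made of two reactions of a single class: from left to right as drawn, a 1,3-shift of a silyl group from carbon to oxygen each time.

Single change between the two structures: the group on C1. The cyclopentyl member carries a cyclopentyl ring there, the 4-pyridyl member a 4-pyridyl ring. For my own reference: the cyclopentyl ring is five saturated carbons; the 4-pyridyl ring is six atoms, five carbons and a nitrogen, with the nitrogen opposite the ring carbon of attachment.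

Left-hand side, both members: a ketone. C7 bears a methyl group, is double-bonded to O5 and is joined to C1; C1 holds the silyl group through Si9, plus one hydrogen and the ring. Right-hand side, both members: a silyl ether of an enol, with the silyl group on O5.

Bonds, told once for both: the Si9-O5 bond is new on the right, and the Si9-C1 bond is gone. C1-C7 rises to a double bond. C7-O5 drops to a single bond.

Where the changed group stands: directly on C1, an atom whose bonds change, on both sides. On the left, C1 is the carbon that holds Si9; on the right, it is the ring-bearing end of the C1-C7 double bond.

The four reaction energies are electronic energies, computed for the gas phase; one definition serves both members: right-hand side less left-hand side, taken between the reactant and the product, each at its lowest located minimum; a difference of 1.0 kcal/mol or less is too close to call; above that, the lower reaction energy is the more negative or less positive one; at neither level is a structure relaxed again: reactants and products stand as optimised at B3LYP-D3(BJ)/def2-SVP.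

At B3LYP/def2-SVP the cyclopentyl member shows a reaction energy of -8.6 kcal/mol, the 4-pyridyl member one of -10.6 kcal/mol; the 4-pyridyl member's reaction energy is the lower of the two, by 2.0 kcal/mol.

The reaction energies at B3LYP-D3(BJ)/def2-SVP are -5.9 kcal/mol (the cyclopentyl member) and -8.5 kcal/mol (the 4-pyridyl member); the two differ by 2.6 kcal/mol, with the 4-pyridyl member the lower.

Subtracting the cyclopentyl member's reaction energy from the 4-pyridyl member's gives the energy of a formal exchange: the 4-pyridyl member's reaction forwards, the cyclopentyl member's backwards.

As the level changes, the cyclopentyl member's reaction energy shifts by +2.7 kcal/mol, the 4-pyridyl member's by +2.1 kcal/mol; the difference reads -2.0 kcal/mol at B3LYP/def2-SVP and -2.6 kcal/mol at B3LYP-D3(BJ)/def2-SVP and so changes by 0.6 kcal/mol.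

In this class, where 196 pairs of 185 reactions are counted, by size, reaction energies shift by 1.4 kcal/mol in the median and differences change by 0.6 kcal/mol; eight in ten differences change by no more than 1.4 kcal/mol; a lower member is named at B3LYP/def2-SVP in 156 pairs; at B3LYP-D3(BJ)/def2-SVP that member stays lower in 135, gives way in none, and the call is too close in 21; this pair was itself counted.

Looking ahead to the next pair of this class, estimate the difference at B3LYP-D3(BJ)/def2-SVP by the one at B3LYP/def2-SVP; eight times out of ten the two lie within 1.4 kcal/mol; in 135 of the 156 ranked pairs the lower member stays the same; single reaction energies are shifted at least twice as much, 1.4 kcal/mol against 0.6 kcal/mol in the median; the accuracy of either level is not what these counts test.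

Carried over unchanged, this pair's difference would be off by 0.6 kcal/mol, within the 1.4 kcal/mol allowed; at B3LYP/def2-SVP as at B3LYP-D3(BJ)/def2-SVP, the lower reaction energy belongs to the 4-pyridyl member.

How often such an estimate holds was counted on some computed cases of the class; for further cases it may hold less often.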